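The bonds to be made in `CO[c:2]1[cH:5][cH:6]o[cH:3]1.c1csc([CH:4]=[O:8])c1>>CO[C:2]1=[CH:5][C@@H:6]2O[C@H:3]1[O:8][C@@H:4]2c1cccs1` are C6-C4 and C3-O8; the remaining changes are changes of bond order, and each pair of atoms bonded at the start stays bonded. The step drawn here, read from left to right, is a hetero-Diels-Alder reaction of a diene with a heterodienophile.

The diene is the furan `CO[c:2]1[cH:5][cH:6]o[cH:3]1`. Its five-membered ring holds one oxygen and four carbons, C2, C3, C5 and C6. The ring oxygen is bonded to C3 and to C6, and these two carbons, each bearing one hydrogen, are the ends of the diene. C2 stands between C3 and C5 and carries the methoxy group, while C5 stands between C2 and C6 and bears one hydrogen. The heterodienophile is the aldehyde `[O:8]=[CH:4]c1cccs1`. Its carbon C4 is joined to O8 by a double bond and bears one hydrogen and a thiophene ring, attached through a ring carbon next to the sulfur.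

The aldehyde carbon C4 bonds to C6, the diene end that has C5 as its neighbour. The aldehyde oxygen O8 bonds to C3, the diene end that has the methoxy-bearing C2 as its neighbour. C4-O8 drops to a single bond. C6-C5 and C2-C3 each drop to a single bond, and C5-C2 rises to a double bond.

In `CO[C:2]1=[CH:5][C@@H:6]2O[C@H:3]1[O:8][C@@H:4]2c1cccs1` a new six-membered ring runs through C6, C5, C2, C3, O8 and C4, and the former furan oxygen bridges C3 and C6. C3 now bears O8 as well as the bridging oxygen, C6 bears C4 as well as that oxygen, and C4 bears O8, C6, the thiophene ring and its hydrogen.

The geometries come from B3LYP-D3(BJ)/def2-SVP; the barriers, electronic energies in the gas phase, count from the separated molecules. +3.7 kcal/mol: by so much this step's barrier moves from B3LYP-D3(BJ)/def2-SVP, 25.7 kcal/mol, to B3LYP-D3(BJ)/def2-TZVP, 29.4 kcal/mol. The 638 steps of its class computed alike show +3.9 kcal/mol in the median for that change, eight of ten between +3.0 kcal/mol and +4.9 kcal/mol: this step lies inside that span. The barrier at B3LYP-D3(BJ)/def2-SVP with the class's median added came within 1.0 kcal/mol of the barrier at B3LYP-D3(BJ)/def2-TZVP in eight of ten or more of these steps: allow for as much on a next step of the class. For this step the sum is 29.6 kcal/mol and the barrier at B3LYP-D3(BJ)/def2-TZVP 29.4 kcal/mol: 0.2 kcal/mol apart, within the allowance.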